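`CC[C:4]1=[CH:1][CH2:3][C:7](=[O:9])[C@@H:5]1C`

The reactant is a five-membered ring ketone. The carbonyl carbon C7 carries O9 and has two ring neighbours: the methylene carbon C3 on one side and C5 on the other. C5 bears a methyl group and one hydrogen, and it is the one stereocentre of the ring as drawn. C5 is bonded in turn to C4, which carries an ethyl group. C1 bears one hydrogen and closes the ring through its bond to C3. The ring double bond lies between C1 and C4, the two ring atoms that are not bonded to C7. The reaction as drawn is `CC[C:4]1=[CH:1][CH2:3][C:7](=[O:9])[C@@H:5]1C>>CC/[C:4]([CH:1]=[CH2:3])=[CH:5]/C.[C-:7]#[O+:9]`. As drawn, from left to right, this step is a cheletropic loss of carbon monoxide from a cyclic ketone to a diene. Reading the two sides against each other, C3-C7 and C5-C7 break. C7 and O9 leave as carbon monoxide, `[C-:7]#[O+:9]`, and the four remaining ring carbons stay behind as the open-chain diene `[CH2:3]=[CH:1]/[C:4](=[CH:5]\C)CC`. C3-C1 rises to a double bond, C4-C5 rises to a double bond, and C1-C4 drops to a single bond. C7-O9 is drawn as a double bond on the left and as a triple bond on the right. In the diene the ethyl group stays on C4, the methyl group stays on C5, and C3 is a methylene end.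

From these structures alone the forecaster reasoned that the electron count of the four ring carbons and the departing one-atom fragment would allow a single concerted event on the ground state, and it expected one transition state with no intermediate. The barrier was thought to be high because the two bonds to C7 would have to stretch before the new double bonds and the triple bond of carbon monoxide had developed. The forecaster reasoned that the gain in conjugation and the stability of carbon monoxide should help, and that the alkyl groups on C4 and C5 should lower the barrier. The forecaster argued that the two breaking bonds would differ. It reasoned that C5-C7 would be the weaker bond, since the methyl group and the allylic position of C5 should favour its cleavage. C5-C7 should therefore lengthen earlier, with C3-C7 following in the same motion. The forecaster judged that the transition state would be central, since the bonds to C7 would be only partly broken there.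

The path can now be followed from the reactant end. For what comes next, the level is B3LYP-D3(BJ)/def2-SVP in the gas phase and the energies are given in electronic energy, unless something else is named; a barrier is counted from the minimum at the reactant end of the path. Bond orders are Wiberg bond orders in the IAO basis. Two distances in the molecule are the ones to watch on the climb, C3-C7 and C5-C7, each with its bond order. 2% into the stretch of the path in which the bonds change, the electronic energy at B3LYP-D3(BJ)/def2-SVP in the gas phase stands at 18.4 kcal/mol above the minimum at the reactant end of the path; C3-C7 is 1.64 Å long (bond order 0.89), C5-C7 is 1.58 Å long (0.91). Where among the bond changes does the summit stand? The transition state comes at 54% of the stretch of the path in which the bonds change. The two bonds from C7 are the next thing to inspect at that place. 54% into the stretch of the path in which the bonds change, the electronic energy at B3LYP-D3(BJ)/def2-SVP in the gas phase stands at 56.3 kcal/mol above the minimum at the reactant end of the path; C3-C7 is 2.22 Å long (bond order 0.35), C5-C7 is 2.08 Å long (0.41). Concerning the place of the saddle point, the blind forecast that the transition state would be central does not hold: judged by how far the bond changes have come, the transition state is late. How high is this summit? The calculation gives a barrier in electronic energy above the minimum at the reactant end of the path at B3LYP-D3(BJ)/def2-SVP in the gas phase that comes to 56.3 kcal/mol, and beside it a barrier in electronic energy above the minimum at the reactant end of the path at ωB97M-V/def2-TZVP//B3LYP-D3(BJ)/def2-SVP in the gas phase that comes to 59.3 kcal/mol. The blind forecast of 46.0 kcal/mol for the barrier in electronic energy above the minimum at the reactant end of the path at B3LYP-D3(BJ)/def2-SVP in the gas phase came out 10.3 kcal/mol too low. Do the two bonds from C7 change in one motion or one after the other? C3-C7 reaches half of its change at 45% of the stretch of the path in which the bonds change, and C5-C7 reaches half of its change at 50% of that stretch. As for the sequence, the blind forecast that C5-C7 would change before C3-C7 along the path has the numbers leaning against it: they put C3-C7 ahead, though not by enough on every measure for a firm call. The forecast that the path would run in one stage holds: along the path the bonds change in one stage. Beyond the saddle point the same two distances remain the thing to look at. 73% into the stretch of the path in which the bonds change, the electronic energy at B3LYP-D3(BJ)/def2-SVP in the gas phase stands at 51.7 kcal/mol above the minimum at the reactant end of the path; C3-C7 is 2.44 Å long (bond order 0.15), C5-C7 is 2.30 Å long (0.20). At 73% of that stretch the path is not yet at its end: the energy there lies 22.7 kcal/mol above the minimum at the product end of the path. The step comes with a 29.0 kcal/mol reaction energy in electronic energy between the minima at the two ends of the path at B3LYP-D3(BJ)/def2-SVP in the gas phase.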